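Notes to self on the lactone that falls apart into carbon dioxide. What the forecaster could see: the structures, the bonds that change, the level and the medium. What it could not see: any number of the calculation. Start where it started, with the drawing.

The reactant `O=C1C[C@H](c2ncco2)O1` is a four-membered lactone with an oxazole ring on one ring carbon. With labels it is `O=[C:1]1[CH2:9][C@H:8](c2ncco2)[O:5]1`. C1 is the carbonyl carbon, O5 the ring oxygen, C8 the ring carbon that carries the oxazole, and C9 the methylene between C8 and C1. The oxazole is joined to C8 through its carbon between nitrogen and oxygen. The products are carbon dioxide, `O=[C:1]=[O:5]`, and the alkene `[CH2:9]=[CH:8]c1ncco1`, which keeps the oxazole on C8. Two bonds break, C9-C1 and C8-O5. C9-C8 rises to a double bond in the alkene, and O5-C1 rises to a double bond in carbon dioxide. So the four ring atoms leave as two fragments, C1 and O5 in one, C8 and C9 in the other.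

The forecaster reasoned that this should be a concerted but asynchronous cycloreversion. The forecaster argued that C8-O5 should stretch first as the weaker and more polarised of the two breaking bonds. The forecaster expected C9-C1 to trail it. One would expect partial positive charge to gather on C8 as that bond goes. The forecaster thought the conjugated oxazole ring should ease that charge, or radical character, at C8. The forecaster reasoned that the barrier should therefore sit below that of a lactone with no such ring. On the lengths, the forecaster expected a clearly stretched C8-O5 and a less stretched C9-C1. The forecaster pictured both bonds still partly intact at the saddle point. From that one would place the transition state central between reactant and products.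

Now the calculation, starting with the geometry. Take the carbon-carbon bond: the calculation has C9-C1 measuring 1.53 Å at the reactant end of the path, then C9-C1 measuring 1.73 Å at the transition state. The forecast of 1.80 Å for C9-C1 came out 0.07 Å too long, which counts as a hit. For the carbon-oxygen bond the pair is C8-O5 measuring 1.47 Å at the reactant end of the path and C8-O5 measuring 2.22 Å at the transition state. The forecast of 2.10 Å for C8-O5 came out 0.12 Å too short, which counts as a hit.

A note on conventions before going on: the bond orders are of Wiberg's kind, in the IAO basis and the charges are IAO charges, at B3LYP-D3(BJ)/def2-SVP. Now the two breaking bonds at the saddle point. The bond order of C8-O5 at the transition state, 0.17, is smaller than that of C9-C1, 0.62. In terms of progress, C9-C1 stands at 35% of its change in bond order at the transition state, and C8-O5 stands at 81% of its change in bond order. The two breaking bonds have made 58% of their change in bond order on average. The blind forecast that the transition state would be central holds: this is a central transition state.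

On the sequence, along the path C8-O5 changes before C9-C1, and along the path the bonds change in one stage. The ring's other two bonds carry a bond order of 1.22 for C9-C8 at the transition state and a bond order of 1.48 for O5-C1. The motion across the saddle point comes with a single imaginary frequency of 788i cm-1. Of the stretching of the two breaking bonds in the imaginary mode, C9-C1 makes up 75%. Then the charges on the two atoms bound for carbon dioxide: the ring oxygen pairs O5 with a charge of -0.36 e at the reactant end of the path with O5 with a charge of -0.52 e at the transition state. The carbonyl carbon pairs C1 with a charge of 0.53 e at the reactant end of the path with C1 with a charge of 0.57 e at the transition state.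

That leaves the energies. Energies are given in free energy (harmonic, 1 M) at PBE0-D3(BJ)/def2-TZVP//B3LYP-D3(BJ)/def2-SVP in the gas phase, unless something else is named, and a barrier is counted from the minimum at the reactant end of the path. The whole step comes with a reaction energy of -19.2 kcal/mol in free energy (harmonic, 1 M) between the minima at the two ends of the path at PBE0-D3(BJ)/def2-TZVP//B3LYP-D3(BJ)/def2-SVP in the gas phase. The climb to the saddle point comes out as a barrier of 33.0 kcal/mol in free energy (harmonic, 1 M) above the minimum at the reactant end of the path at PBE0-D3(BJ)/def2-TZVP//B3LYP-D3(BJ)/def2-SVP in the gas phase. The blind forecast of 34.0 kcal/mol for the barrier in free energy (harmonic, 1 M) above the minimum at the reactant end of the path at PBE0-D3(BJ)/def2-TZVP//B3LYP-D3(BJ)/def2-SVP in the gas phase came out 1.0 kcal/mol too high, which counts as a hit.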